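A: The forecaster could see the drawn structures and which bonds change, and it could see no number of the calculation. This is what it had: `c1cc(ccc1)CNC(c1ccc(cc1)-c1[cH:2][c:9]([cH:10][c:3]([cH:8]1)C(C)(C)C)[O:5][CH2:11][CH:1]=[CH2:4])=O>>c1c(ccc(C2[CH:8]=[C:3]([C@@H:10]([C:9](=[O:5])[CH:2]=2)[CH2:4][CH:1]=[CH2:11])C(C)(C)C)c1)C(NCc1ccccc1)=O`. The step is a Claisen shift of an allyl aryl ether.

B: Read the structures for me. What is joined to what?

A: The reactant has a six-membered benzene ring. C9 carries O5, and O5 carries the allyl chain of C11, C1 and C4. C10 is bonded to C9 and C3, and C3 bears the tert-butyl group. The ring carbon between C8 and C2 bears a phenyl ring with an amide group that carries a benzyl group.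

B: And what changes?

A: C4-C10 forms and C11-O5 breaks. In the product, C10 carries a hydrogen and the allyl chain through C4, and O5 is a carbonyl oxygen on C9. C9-C10, C3-C10 and C9-C2 drop to single bonds. O5-C9, C8-C3 and C1-C11 rise to double bonds. C4-C1 becomes single.

B: What did the forecaster make of the barrier?

A: The forecaster reasoned that the main cost would be the partial loss of the ring's benzene character. The forecaster judged a simple allyl phenyl ether to be its reference. It thought that C4 attacking C10 beside the tert-butyl group would add a small cost. It judged that the aryl group para to C10 would give the developing dienone a small conjugative help. It concluded that these effects would leave the barrier a little above that reference.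

B: And the geometry?

A: The forecaster pictured a dissociative transition state. It expected the allyl fragment to be loosely held over an aryloxy-like unit. It reasoned that cleavage of C11-O5 would run ahead of formation of C4-C10. It reasoned that the tert-butyl group should keep the forming C4-C10 bond long.

B: Now the calculation. What kind of numbers do we have?

A: Both geometries and energies rest on a neural network potential named OrbMol v2. Numbers mean gas-phase electronic energy, measured from the reactant-side minimum. A single initial conformer lies behind the barrier.

B: How high is the saddle point?

A: The calculation yields a 37.2 kcal/mol barrier. The blind guess of 39.0 kcal/mol for the barrier came out 1.8 kcal/mol too high.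

B: And the step as a whole?

A: The step as drawn carries a reaction energy of 8.8 kcal/mol between the minima at either end.

B: What about the bonds?

A: GFN2-xTB supplied the bond orders, of Wiberg's kind. Around the ring the calculation gives C9-C10 with a bond order of 1.19 at the transition state, C3-C10 with a bond order of 1.23 and C9-C2 with a bond order of 1.21. Beside them stand O5-C9 with a bond order of 1.41 and C8-C3 with a bond order of 1.57. The allyl chain has C1-C11 with a bond order of 1.47 and C4-C1 with a bond order of 1.45.

B: And the two bonds that form and break?

A: They show C4-C10 with a bond order of 0.38 and C11-O5 with a bond order of 0.34.

B: What are the distances, then? Take the carbon-oxygen bond.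

A: The ether link has C11-O5 measuring 1.43 Å at the reactant end of the path and a C11-O5 distance of 2.03 Å at the transition state. The guess of 2.15 Å for C11-O5 ended up 0.12 Å too long.

B: And the new carbon-carbon bond?

A: That bond shows a C4-C10 distance of 1.56 Å at the product end and a C4-C10 distance of 2.12 Å in the transition structure. The forecast of 2.35 Å for C4-C10 was 0.23 Å too long. The potential was trained to match ωB97M-V/def2-TZVPD. To agree with DFT on similar steps, the energy of the saddle point was lowered by three tenths of a kcal/mol.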